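Student: How close can somebody get to the transition state of this vinyl shift from the drawn structures alone?

Start with what the forecaster could see. It had the reactant `C=[CH:7][O:1][NH:2]N` and the product `C=[CH:7][N@@H+:2](N)[O-:1]`, the list of bonds that change, and the name of the method and medium. It had no energy, no length and no charge from the calculation.

The drawing itself says this much. In the reactant, the vinyl carbon C7 sits on O1, and O1 is bonded to N2, which carries a hydrogen and an amino group. In the product, C7 sits on N2, while O1 stays attached to N2. N2-C7 forms. C7-O1 breaks. C7, O1 and N2 are the three reacting atoms, so the transition state contains a ring of three atoms. The product is drawn with a formal positive charge on N2 and a formal negative charge on O1, whereas the reactant is drawn without formal charges.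

From there the forecaster reasoned about the energy. It reasoned that a product with separated charges and nothing around it to support them should lie well above the neutral reactant. It expected the transition state of such a climb to be late. The forecaster argued that the lone pair of N2 would attack the vinyl carbon reluctantly, and it thought that the amino group would give no special support to the emerging positive charge. The forecaster held that the small ring and the emerging charges should make the barrier very high. For the geometry it expected the carbon-oxygen bond to be strongly stretched, and it expected the new nitrogen-carbon bond to be largely made.

Now the calculation, geometry to begin with. The saddle point it locates has a single imaginary frequency of 697i cm-1, and the path runs in one stage. The calculation gives C7-O1 at 1.36 Å at the reactant end of the path and N2-C7 at 1.47 Å at the product end of the path, which are the reference values for the two bonds. Between these ends, the calculation gives 1.57 Å for N2-C7 and 1.65 Å for C7-O1 at the transition state.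

How far has each bond come? A word on definitions is needed here: the charges are IAO charges and the bond orders are of Wiberg's kind, in the IAO basis, at B3LYP-D3(BJ)/def2-SVP. With these, the calculation gives an N2-C7 bond order of 0.66 at the transition state and a C7-O1 bond order of 0.54. In terms of progress, N2-C7 has made 71% of its change in bond order, and C7-O1 has made 54% of its change in bond order. The charges can be followed on the same atoms. For O1 the calculation gives a charge of -0.30 e on O1 at the reactant end of the path and then a charge of -0.46 e on O1 at the transition state. For N2 it gives a charge of -0.14 e on N2 at the reactant end of the path and then a charge of 0.10 e on N2 at the transition state.

For the energies, the level is M06-2X/def2-TZVP//B3LYP-D3(BJ)/def2-SVP in the gas phase and the energies are given in electronic energy, unless something else is named; a barrier is counted from the minimum at the reactant end of the path. The calculation gives a reaction energy of 21.6 kcal/mol in electronic energy between the minima at the two ends of the path at M06-2X/def2-TZVP//B3LYP-D3(BJ)/def2-SVP in the gas phase. For the climb to the saddle point it gives a barrier of 57.3 kcal/mol in electronic energy above the minimum at the reactant end of the path at M06-2X/def2-TZVP//B3LYP-D3(BJ)/def2-SVP in the gas phase.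

Now your question can be answered, item by item. On the height of the climb, the blind forecast of 46.0 kcal/mol for the barrier in electronic energy above the minimum at the reactant end of the path at M06-2X/def2-TZVP//B3LYP-D3(BJ)/def2-SVP in the gas phase came out 11.3 kcal/mol too low. On the new bond, the blind forecast of 1.85 Å for N2-C7 at the transition state came out 0.28 Å too long. On the old bond, the forecast of 1.98 Å for C7-O1 came out 0.33 Å too long. On the place of the saddle point along the path, the blind forecast that the transition state would be late holds: this is a late transition state.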